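Bonds to make and break, all in this one line: `N#C[c:1]1[cH:6][cH:2]o[cH:7]1.COC[C:3](C)=[S:5]>>COC[C@:3]1(C)[C@@H:2]2O[C@@H:7]([C:1](C#N)=[CH:6]2)[S:5]1`. C2-C3 and C7-S5 are the new bonds, C3-S5 drops to a single bond, C2-C6 and C1-C7 drop to single bonds, and C6-C1 rises to a double bond. Nothing leaves: the two partners end up as the single molecule `COC[C@@:3]1(C)[S:5][C@H:7]2O[C@@H:2]1[CH:6]=[C:1]2C#N`. The oxygen ring of `N#C[c:1]1[cH:6][cH:2]o[cH:7]1` carries the cyano group on C1, and C3 of `COC[C:3](C)=[S:5]` carries a methyl group, a methoxymethyl group and the double bond to S5. In the product the ring oxygen bridges C2 and C7, and C2, C3, S5, C7, C1 and C6 make up a six-membered ring. The step drawn here, read from left to right, is a hetero-Diels-Alder reaction of a diene with a thiocarbonyl compound. The saddle point is exo, with the methoxymethyl group as reference, and its reacting atoms form a ring of six atoms.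

Now the thing I keep tripping over: how high is this barrier? "The barrier" of this one saddle point can be quoted as several numbers. What does each kind of energy make of it, and how far does the level of theory move it?

The level is ωB97M-V/def2-TZVP//B3LYP-D3(BJ)/def2-SVP in the gas phase, the energies are given in electronic energy and a barrier is counted from the separated molecules, unless something else is named. On those terms, the climb to the saddle point comes out in the calculation as a barrier of 11.0 kcal/mol in electronic energy above the separated molecules at ωB97M-V/def2-TZVP//B3LYP-D3(BJ)/def2-SVP in the gas phase.

Up the ladder of energies, then, and zero-point energy is the next rung. With it included, the computed figure is a barrier of 12.5 kcal/mol in electronic energy with zero-point energy above the separated molecules at ωB97M-V/def2-TZVP//B3LYP-D3(BJ)/def2-SVP in the gas phase. At B3LYP-D3(BJ)/def2-SVP in the gas phase, electronic energy with zero-point energy in place of electronic energy raises the barrier, counted from the separated molecules, by 1.5 kcal/mol.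

On the next rung, the optimised structures give a barrier of 11.8 kcal/mol in enthalpy above the separated molecules at ωB97M-V/def2-TZVP//B3LYP-D3(BJ)/def2-SVP in the gas phase. At B3LYP-D3(BJ)/def2-SVP in the gas phase, enthalpy in place of electronic energy moves the barrier, counted from the separated molecules, by 0.8 kcal/mol: the two values count as about the same.

The free energy of activation is the difference in Gibbs free energy between the transition state and the reactants in their standard state, the quantity that enters the rate constant. The plain harmonic version comes first, with a barrier of 26.7 kcal/mol in free energy (harmonic, 1 atm) above the separated molecules at ωB97M-V/def2-TZVP//B3LYP-D3(BJ)/def2-SVP in the gas phase. At B3LYP-D3(BJ)/def2-SVP in the gas phase, free energy (harmonic, 1 atm) in place of electronic energy raises the barrier, counted from the separated molecules, by 15.7 kcal/mol. Treating the low modes after Grimme brings a barrier of 26.9 kcal/mol in free energy (low modes after Grimme, 1 atm) above the separated molecules at ωB97M-V/def2-TZVP//B3LYP-D3(BJ)/def2-SVP in the gas phase. At B3LYP-D3(BJ)/def2-SVP in the gas phase, free energy (low modes after Grimme, 1 atm) in place of electronic energy raises the barrier, counted from the separated molecules, by 15.9 kcal/mol.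

That leaves the standard state. The harmonic treatment now gives a barrier of 24.8 kcal/mol in free energy (harmonic, 1 M) above the separated molecules at ωB97M-V/def2-TZVP//B3LYP-D3(BJ)/def2-SVP in the gas phase. At B3LYP-D3(BJ)/def2-SVP in the gas phase, free energy (harmonic, 1 M) in place of electronic energy raises the barrier, counted from the separated molecules, by 13.8 kcal/mol. With the low modes after Grimme, the value is a barrier of 25.0 kcal/mol in free energy (low modes after Grimme, 1 M) above the separated molecules at ωB97M-V/def2-TZVP//B3LYP-D3(BJ)/def2-SVP in the gas phase. At B3LYP-D3(BJ)/def2-SVP in the gas phase, free energy (low modes after Grimme, 1 M) in place of electronic energy raises the barrier, counted from the separated molecules, by 14.0 kcal/mol.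

Now hold the geometries still and swap the method. With the saddle point and the minima on both sides kept as optimised at B3LYP-D3(BJ)/def2-SVP, the barrier in electronic energy above the separated molecules in the gas phase comes to 6.4 kcal/mol at B3LYP-D3(BJ)/def2-SVP, 6.7 kcal/mol at B3LYP-D3(BJ)/6-31G(d), 7.5 kcal/mol at M06-2X/6-31G(d), 3.1 kcal/mol at PBE0-D3(BJ)/def2-SVP and 11.0 kcal/mol at ωB97M-V/def2-TZVP. Each one in turn, against the geometry's own level. In electronic energy in the gas phase, the change from B3LYP-D3(BJ)/def2-SVP to B3LYP-D3(BJ)/6-31G(d)//B3LYP-D3(BJ)/def2-SVP moves the barrier, counted from the separated molecules, by 0.3 kcal/mol: the two values count as about the same. In electronic energy in the gas phase, the change from B3LYP-D3(BJ)/def2-SVP to M06-2X/6-31G(d)//B3LYP-D3(BJ)/def2-SVP raises the barrier, counted from the separated molecules, by 1.1 kcal/mol. In electronic energy in the gas phase, the change from B3LYP-D3(BJ)/def2-SVP to PBE0-D3(BJ)/def2-SVP//B3LYP-D3(BJ)/def2-SVP lowers the barrier, counted from the separated molecules, by 3.3 kcal/mol.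

Last, where the step leads. The step has a reaction energy that comes to -3.6 kcal/mol in electronic energy between the minima at the two ends of the path at B3LYP-D3(BJ)/def2-SVP in the gas phase. The step shows a reaction energy that comes to -9.2 kcal/mol in electronic energy between the minima at the two ends of the path at ωB97M-V/def2-TZVP//B3LYP-D3(BJ)/def2-SVP in the gas phase.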